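`COC(=O)C[n:1]1[n:4][c:6](C)[o:7][c:2]1=O>>COC(=O)C[N-:1][N+:4]#[C:6]C.O=[C:2]=[O:7]`

`C[c:6]1[n:4][n:1](-c2c(F)c(F)c(F)c(F)c2F)[c:2](=O)[o:7]1>>C[C:6]#[N+:4][N-:1]c1c(F)c(F)c(F)c(F)c1F.O=[C:2]=[O:7]`

The two reactions shown share their class: either one, taken from left to right as drawn, is a loss of carbon dioxide from a 1,3,4-oxadiazol-2(3H)-one to a nitrile imine.

The single change between the two structures is the group on N1: the (methoxycarbonyl)methyl member carries a (methoxycarbonyl)methyl group there, and the pentafluorophenyl member carries a pentafluorophenyl ring. On the left-hand side of each reaction stands one molecule, built on a five-membered ring of two nitrogens, two carbons and one oxygen. Its ring atoms run from N1 through N4, C6, O7 and C2 back to N1, and C2 also bears a carbonyl oxygen. On the right-hand side of each reaction stand two molecules: carbon dioxide, which holds C2, O7 and that carbonyl oxygen, and an open chain of C6, N4 and N1, with a positive formal charge on N4 and a negative one on N1. The ring bonds C6-O7 and N1-C2 are gone on the right-hand side. No pair of atoms unbonded on the left-hand side is bonded on the right-hand side; instead C6-N4 rises to a triple bond and C2-O7 rises to a double bond. On both sides of each reaction the changed group stands directly on N1, an atom whose bonds change. In the (methoxycarbonyl)methyl member a methylene carbon joins it to N1, with the ester function beyond that carbon. In the pentafluorophenyl member a ring carbon joins it to N1, and the five remaining ring carbons each bear fluorine.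

Lower means more negative or less positive, and a lower member is named only where the two differ by more than 1.0 kcal/mol; what is compared throughout is the reaction energy at B3LYP-D3(BJ)/def2-SVP in the gas phase; neither kind of energy has structures of its own: structures and harmonic frequencies are those of B3LYP-D3(BJ)/def2-SVP; a reaction energy is, for both members, the difference between the separate, relaxed molecules of the two sides, left-hand side subtracted from right-hand side; the conditions behind a free energy are an ideal gas at 1 atm for each molecule, and 298.15 K; where one molecule becomes two, vibration is traded for the free motion of a further molecule, and the entropy so gained puts the reaction energy in free energy below the electronic one.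

The (methoxycarbonyl)methyl member's reaction energy in electronic energy amounts to 48.3 kcal/mol, the pentafluorophenyl member's to 39.4 kcal/mol: a difference of 8.9 kcal/mol, and the pentafluorophenyl member lies lower.

In free energy the reaction energy of the (methoxycarbonyl)methyl member is 32.6 kcal/mol and that of the pentafluorophenyl member 22.0 kcal/mol; the pentafluorophenyl member's reaction energy is the lower of the two, by 10.6 kcal/mol.

Subtracting the (methoxycarbonyl)methyl member's reaction energy from the pentafluorophenyl member's gives the energy of a formal exchange: the pentafluorophenyl member's reaction forwards, the (methoxycarbonyl)methyl member's backwards.

On going from electronic energy to free energy the reaction energy of the (methoxycarbonyl)methyl member shifts by -15.7 kcal/mol, the one of the pentafluorophenyl member by -17.4 kcal/mol; the difference between the two changes by 1.7 kcal/mol, from -8.9 kcal/mol to -10.6 kcal/mol.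

In this class, where 86 pairs of 41 reactions are counted, by size, reaction energies shift by 16.4 kcal/mol in the median and differences change by 0.3 kcal/mol; eight in ten differences change by no more than 0.7 kcal/mol; ranking is possible in electronic energy for 49 pairs: in free energy the ranking comes out the same in 44, opposite in none, too close to call in 5; this pair is part of that count.

Given a further pair from this class, take the difference in free energy to be its value in electronic energy: within 0.7 kcal/mol of that value eight times out of ten; of the 49 ranked pairs the ranking survives in 44; for a single reaction energy the median shift is 16.4 kcal/mol, two times the difference's 0.3 kcal/mol or more; whether the harmonic treatment is right in itself, these counts do not say.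

For this pair the rule is off by 1.7 kcal/mol, a miss outside the 0.7 kcal/mol that covers eight pairs in ten; in electronic energy as in free energy, the lower reaction energy belongs to the pentafluorophenyl member.

How often such an estimate holds was counted on some computed cases of the class; for further cases it may hold less often.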